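On seeing the two structures, the forecaster thought of a cycloaddition that would close a ring in a single transition state. What has to be known before that thought can be followed? Which molecule bears which atom: partner A is `CC(=O)[C:3]#[N+:6][O-:8]`, which bears C3, N6 and O8, and partner B is `CO/[CH:1]=[CH:9]/[N+](=O)[O-]`, which bears C1 and C9. As drawn, C3 carries an acetyl group, C1 carries a methoxy group and C9 carries a nitro group. The product `CO[C@H:1]1[O:8][N:6]=[C:3](C(C)=O)[C@@H:9]1[N+](=O)[O-]` contains a ring of five atoms. C3-C9 forms and O8-C1 forms, and these are the two new bonds of that ring.

The forecaster reasoned that the methoxy group would push electron density onto C9 and make it the nucleophilic end of the alkene. It reasoned that the acetyl group would pull density from the dipole and leave C3 as the electrophilic end. The strongest orbital interaction was therefore expected between C9 and C3, so that the carbon-carbon contact should be the tighter one at the saddle point. The oxygen end was expected to stand further from C1, with its bond forming chiefly beyond the saddle point. On the barrier, the forecaster argued that the two partners would be matched in polarity and, mistakenly, that the linear dipole would profit from bending into a ring, when in fact the bending costs energy. It thought that the nitro group would slow the addition somewhat, but that the methoxy push would make up for this. The forecaster assumed that tightening the pair would cost freedom of motion on top of the electronic climb. Finally, the forecaster judged that the exchange of two pi bonds for two sigma bonds should release much energy, so that the transition state should lie early, with long forming bonds.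

What does the saddle point look like? The reacting atoms form a ring of five atoms there, and the optimised structure has a single imaginary frequency of 400i cm-1. How long is the carbon-carbon contact? The calculation finds C3-C9 measuring 2.20 Å at the transition state. The forecast of 2.20 Å for C3-C9 was exactly right, which counts as a hit. And the distance from the oxygen to its carbon? It comes out as O8-C1 measuring 2.31 Å. On this second length, the forecast of 2.50 Å for O8-C1 was 0.19 Å too long.

Lengths alone do not say how much bonding there is. A convention is needed for that: the charges are IAO charges and the bond orders are of Wiberg's kind, in the IAO basis, at B3LYP-D3(BJ)/def2-SVP. With it, C3-C9 stands at 31% of its change in bond order at the transition state, and O8-C1 stands at 23% of its change in bond order. On average the two forming bonds stand at 27% of their change in bond order. Concerning the place of the saddle point on the path, the blind forecast that the transition state would be early holds: the saddle point is early.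

What does it cost to bring each partner into the shape it has there? In the calculation, the electronic distortion energy of partner B at B3LYP-D3(BJ)/def2-SVP in the gas phase, 7.5 kcal/mol, is smaller than that of partner A, 19.2 kcal/mol. Against this stands an electronic interaction energy of -20.7 kcal/mol between the two distorted partners at the transition state at B3LYP-D3(BJ)/def2-SVP in the gas phase.

How high is the climb, and from where is it counted? The convention comes before the number: what follows is free energy (harmonic, 1 atm) at ωB97M-V/def2-TZVP on geometries from B3LYP-D3(BJ)/def2-SVP in the gas phase wherever nothing else is named, with each barrier counted from the complex of the two partners. Between the two ends of the path lies a reaction energy of -31.0 kcal/mol in free energy (harmonic, 1 atm) between the minima at the two ends of the path at ωB97M-V/def2-TZVP//B3LYP-D3(BJ)/def2-SVP in the gas phase. The step itself has a barrier of 22.6 kcal/mol in free energy (harmonic, 1 atm) above the complex of the two partners at ωB97M-V/def2-TZVP//B3LYP-D3(BJ)/def2-SVP in the gas phase. The blind forecast of 17.0 kcal/mol for the barrier in free energy (harmonic, 1 atm) above the complex of the two partners at ωB97M-V/def2-TZVP//B3LYP-D3(BJ)/def2-SVP in the gas phase was 5.6 kcal/mol too low.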